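Question: for the fragmentation `C[CH2:5][CH2:3][C:9](=O)N(N)O>>C[CH:5]=[CH2:3].NN(O)[CH:9]=O`, how high is the barrier, and what does the four-membered ring of reacting atoms look like at the saddle point?

The forecaster could see the drawn structures, the list of bonds that change, and the method to be used; it could see no energy, no length and no bond order. The reactant is `C[CH2:5][CH2:3][C:9](=O)N(N)O`. The products are `C[CH:5]=[CH2:3]` and `NN(O)[CH:9]=O`. Between reactant and products, C5-H5 breaks and C3-C9 breaks, while C9-H5 forms. C3-C5, drawn single in the reactant, rises to a double bond in the alkene. H5 is bonded to C5 in the reactant and to the carbonyl carbon C9 in the formyl product. The reacting atoms C5, C3, C9 and H5 make up a ring of four atoms at the transition state.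

From these structures the forecaster reasoned toward the barrier as follows. It reasoned that a hydrogen shift within a ring of four atoms, coupled to the cleavage of a carbon-carbon bond, would force the hydrogen to approach at a poor angle. The forecaster argued that no heteroatom could take up the hydrogen in a roomier ring, since the hydrogen was to finish on carbon and not on the carbonyl oxygen. In the forecaster's view the substituents should give no real help. It thought that the nitrogen group on the carbonyl carbon would make that carbon a poorer acceptor for the hydrogen. The forecaster therefore expected a very high barrier.

For the look of the transition state the forecaster reasoned from the balance of bonds. It reasoned that trading a carbon-carbon single bond and a carbon-hydrogen bond for a pi bond and a new carbon-hydrogen bond should leave the products above the reactant in energy. The forecaster concluded that the transition state should therefore be late. It pictured the old bond to hydrogen as stretched, and it expected the hydrogen to sit somewhat closer to the carbonyl carbon than to the carbon that gives it up.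

The energies are electronic energies at B3LYP-D3/TZVP in the gas phase, each side as the set optimised it, each molecule on its own: the energies and the saddle point come from the RGD1 data set, which assigned the saddle point to this reaction with a trained classifier and reports no path followed from it at a DFT level. Ours are the bond orders (Wiberg, IAO basis) and the IAO charges, at B3LYP-D3(BJ)/def2-SVP on the set's geometries.

Geometry comes before energy. For the new bond to hydrogen the optimised saddle point has a C9-H5 distance of 1.21 Å at the transition state. The forecast of 1.38 Å for C9-H5 was 0.17 Å too long. The bond that gives up the hydrogen appears there with a C5-H5 distance of 1.67 Å. On this second length, the forecast of 1.50 Å for C5-H5 was 0.17 Å too short. The carbon-carbon bond of the ring shows a C3-C9 distance of 1.67 Å.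

The bond orders tell how much of each change is present in this one picture. For the two bonds to hydrogen, C9-H5 has made 71% of its change in bond order, and C5-H5 has made 76% of its change in bond order. For the carbon-carbon bond, C3-C9 has made 25% of its change in bond order. Set against each of the other two: C9-H5 is further along than C3-C9 at the transition state, and at the transition state, C5-H5 is further along than C3-C9. The bond of the future alkene is found as C3-C5 with a bond order of 1.14 at the transition state. The spread among the bonds is expressed by a synchronicity of 0.72 at the transition state. Over the ring, the three forming and breaking bonds have made 58% of their change in bond order on average at the transition state. As to where the saddle point stands between the two sides, the blind forecast that the transition state would be late does not hold: this is a central transition state.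

Now the energies. The balance between the two sides is a reaction energy that comes to 29.2 kcal/mol. For the back reaction the data set implies a reverse barrier above the separate products that comes to 59.6 kcal/mol. The forward step has a barrier of 88.8 kcal/mol above the reactant. The blind forecast of 77.0 kcal/mol for the barrier was 11.8 kcal/mol too low.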